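How much of the new ring exists when this step crosses its transition state?

The step as drawn is `CC[C:1]#[N+:4][O-:5].CCC[C:8]#[N:2]>>CCC[c:8]1[o:5][n:4][c:1](CC)[n:2]1`.

The step drawn here, read from left to right, is a 1,3-dipolar cycloaddition of a nitrile oxide to a cyano group.

Partner A is `CC[C:1]#[N+:4][O-:5]`, which bears C1, N4 and O5, and partner B is `CCC[C:8]#[N:2]`, which bears N2 and C8.

Which bonds have to change? Two bonds form: C1-N2 joins the carbon of partner A to the nitrogen of the cyano group, and O5-C8 joins the oxygen of partner A to the cyano carbon. No bond breaks. C1-N4 and N2-C8 are drawn as triple bonds. C1 carries an ethyl group and C8 a propyl group, while N4 bears a formal positive charge and O5 a formal negative one. In the product the atoms C1, N2, C8, O5 and N4 stand in one ring.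

Do the new bonds arise in one stage or in two? Along the path the bonds change in one stage.

What does the structure at the top of the path look like? The reacting atoms form a ring of five atoms there, and the calculation finds a saddle point with a single imaginary frequency of 404i cm-1. The optimised structure has 2.03 Å for C1-N2 and 2.22 Å for O5-C8 at the transition state. The same bonds end with C1-N2 at 1.38 Å at the product end of the path and O5-C8 at 1.34 Å.

How far has each new bond come? Charges are IAO charges and bond orders are Wiberg bond orders in the IAO basis, at B3LYP-D3(BJ)/def2-SVP. The transition state carries C1-N2 with a bond order of 0.32 at the transition state and O5-C8 with a bond order of 0.22. C1-N2 has covered 26% of the way to its product bond order, and O5-C8 has covered 19% of the way to its product bond order. Among the bonds of the partners, the same structure has C1-N4 with a bond order of 2.13, N2-C8 with a bond order of 2.59 and N4-O5 with a bond order of 1.33. Where does this place the saddle point between reactants and product? On average the two forming bonds stand at 23% of their change in bond order, and the transition state is early.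

Does either partner hand electrons to the other on the way up? The calculation assigns a net charge of -0.01 e on partner A at the transition state and a net charge of 0.01 e on partner B at the transition state.

How high is the climb? What follows is free energy (low modes after Grimme, 1 M) at ωB97M-V/def2-TZVP on geometries from B3LYP-D3(BJ)/def2-SVP in the gas phase, with each barrier counted from the complex of the two partners, wherever nothing else is named. The step has a 22.2 kcal/mol barrier above the complex of the two partners, in free energy (low modes after Grimme, 1 M) at ωB97M-V/def2-TZVP//B3LYP-D3(BJ)/def2-SVP in the gas phase.

What does it cost to bend each partner into its shape at the saddle point? The electronic distortion energy of partner B at B3LYP-D3(BJ)/def2-SVP in the gas phase, 3.4 kcal/mol, is smaller than that of partner A, 22.5 kcal/mol. The 22.5 kcal/mol of electronic energy to distort partner A, the 3.4 kcal/mol of electronic energy to distort partner B and the electronic interaction energy of -15.7 kcal/mol between them add up to the barrier of 10.2 kcal/mol in electronic energy above the separated molecules at B3LYP-D3(BJ)/def2-SVP in the gas phase.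

Where does the step end? The path finishes with a reaction energy that comes to -45.5 kcal/mol between the minima at the two ends of the path, in free energy (low modes after Grimme, 1 M) at ωB97M-V/def2-TZVP//B3LYP-D3(BJ)/def2-SVP in the gas phase.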